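On first sight of `O=[C:7]1[CH2:6]/[C:8](=C\c2ccncc2)[O:9]1>>O=[C:7]=[O:9].C(c1ccncc1)=[C:8]=[CH2:6]` the forecaster pictured a small lactone ring coming apart. As drawn, from left to right, this step is a loss of carbon dioxide from a 4-alkylidene beta-lactone to an allene. The drawing settles the connections. The ring holds four atoms: C7, C6, C8 and O9. C7 carries the carbonyl oxygen, and C8 carries the exocyclic double bond to the carbon that bears the pyridine ring. Two ring bonds break, C6-C7 and O9-C8. C6-C8 rises to a double bond, and C7-O9 rises to a double bond. The products are `O=C=O` and `C=C=Cc1ccncc1`.

The forecaster reasoned that the great stability of carbon dioxide would pull the step forward. It reasoned that the path should still pass through a geometry with two sigma bonds largely broken and the pi reorganization only partly done. The forecaster expected that passage to carry the main cost of the step. The pyridine ring was thought to matter only at the margins. The forecaster thought that both ring bonds would stretch well beyond a single bond, and that the fragments should still clearly interact. The forecaster concluded that the transition state should be central, since the electronic rearrangement would be only partly complete at the saddle.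

A sceptic starts with the geometry, so what length does each ring bond reach at the saddle? The starting ring has a C6-C7 distance of 1.53 Å at the reactant end of the path, and the optimised saddle has a C6-C7 distance of 1.83 Å at the transition state. The forecast of 2.00 Å for C6-C7 came out 0.17 Å too long.

The same question goes to the bond between the ring oxygen and its ring carbon. The reactant shows an O9-C8 distance of 1.40 Å at the reactant end of the path, and the saddle shows an O9-C8 distance of 2.09 Å at the transition state. The forecast of 2.15 Å for O9-C8 came out 0.06 Å too long, which counts as a hit.

Energy comes next, and its terms have to be fixed before any figure means anything. Barriers are counted from the reactant at its lowest located minimum; unless something else is named they are given in electronic energy, in the gas phase, at ωB97M-V/def2-TZVP//B3LYP-D3(BJ)/def2-SVP. Where do the two ends of the step stand relative to each other? The calculation has a reaction energy of 0.2 kcal/mol in electronic energy between the separate, relaxed molecules of the two sides at ωB97M-V/def2-TZVP//B3LYP-D3(BJ)/def2-SVP in the gas phase. How high is the climb between them? In the computed path it is a barrier in electronic energy above the reactant at its lowest located minimum at ωB97M-V/def2-TZVP//B3LYP-D3(BJ)/def2-SVP in the gas phase that comes to 52.9 kcal/mol. The blind forecast of 36.0 kcal/mol for the barrier in electronic energy above the reactant at its lowest located minimum at ωB97M-V/def2-TZVP//B3LYP-D3(BJ)/def2-SVP in the gas phase came out 16.9 kcal/mol too low.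

A distance leaves open how much bonding remains at the saddle, and a second measure is needed to answer that. By bond order is meant the Wiberg bond order in the IAO basis, by charge the IAO charge, at B3LYP-D3(BJ)/def2-SVP. For the two ring bonds that break, the transition state has a bond order of 0.51 for C6-C7 at the transition state and a bond order of 0.23 for O9-C8. What of the two bonds that end up double? There the saddle has a bond order of 1.33 for C6-C8 and a bond order of 1.48 for C7-O9.

Has charge moved on the ring atoms meanwhile? To judge that, each atom needs both ends of the comparison. The ring oxygen has -0.32 e on O9 at the reactant end of the path and -0.49 e on O9 at the transition state. The methylene carbon has -0.34 e on C6 at the reactant end of the path and -0.41 e on C6 at the transition state. The carbonyl carbon has 0.53 e on C7 at the reactant end of the path and 0.60 e on C7 at the transition state.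

One question remains: how far along is the saddle itself? C6-C7 has covered 46% of the way to its product bond order, and O9-C8 has covered 77% of the way to its product bond order. At the transition state, C6-C7 is less advanced than O9-C8. The path has a single stage. The two breaking bonds have made 62% of their change in bond order on average at the transition state. The blind forecast that the transition state would be central does not hold: this is a late transition state.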